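`CC1(C)C[C@](C)(C(N)=O)c2cn(-c3ccccc3)c([CH:6]=[O:4])c21.[MnH:7]<-1<-2(<-[C-]#[O+])(<-[NH:8](CC[P:2]1(C)C)CC[P:5]2(C)C)<-[C-]#[O+]`

The organic partner is an aldehyde: C6 carries O4 and sits on a pyrrole ring, on the carbon next to the nitrogen that bears a phenyl group, and that ring is fused to a five-membered carbon ring holding a primary amide. The manganese complex meets it in this step: `CC1(C)C[C@](C)(C(N)=O)c2cn(-c3ccccc3)c([CH:6]=[O:4])c21.[MnH:7]<-1<-2(<-[C-]#[O+])(<-[NH:8](CC[P:2]1(C)C)CC[P:5]2(C)C)<-[C-]#[O+]>>CC1(C)C[C@](C)(C(N)=O)c2cn(-c3ccccc3)c([CH2:6][O-:4])c21.[Mn+:7]<-1<-2(<-[C-]#[O+])(<-[C-]#[O+])<-[P:2](C)(C)CC[NH:8]1CC[P:5]2(C)C`.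

What happens here is the shift of a hydride from a pincer complex of manganese to a carbonyl group, as far as the ion pair. In the starting complex Mn7 bears two carbon monoxide ligands and an amine pincer with two dimethylphosphino arms. Mn7 also carries H7, the pincer reaches the metal through P2, N8 and P5, and H8 sits on N8. Energies and structures were computed with OrbMol v2 (a neural network potential). As drawn, C6-H7 forms, and Mn7-H7 breaks. In the drawn end, O4 carries the negative charge and Mn7 the positive one.

The drawing leaves several questions open. How do the partners lie before the step? Which spin state does the complex take? Does H7 stay in touch with the metal after the step, and what becomes of H8?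

At the start the two molecules form a single complex. All three points were computed with paired spins, as a singlet. No bond lengths are given for the start and the end, as too few were checked.

How far has H7 travelled at the saddle point? At the saddle point C6-H7 reads 1.62 Å, and Mn7-H7 comes to 1.70 Å in the transition state. What does O4 meet on the way? O4···H8 stands at 1.92 Å in the transition state, while at the transition state N8-H8 reads 1.03 Å. At the transition state O4-C6 is 1.25 Å, and the angle Mn7-H7-C6 measures 141° at the saddle point. Does the pincer keep its grip on the metal? Mn7-P2 measures 2.26 Å at the saddle, and Mn7-P5 is 2.22 Å at the saddle.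

After the step, the two hydrogens settle the open questions. It is not drawn, but at the end H7 is still held by Mn7 as well. H8 stays on N8, and at the end it holds O4 in an ion pair, and its own move was not followed.

What does the passage cost in energy? OrbMol v2 was fitted to ωB97M-V/def2-TZVPD; a small network trained at that level on similar steps corrected its electronic energies. Electronic energies contain no zero-point energy, and a hydrogen moves in this step. Numbers mean gas-phase electronic energy, measured from the first minimum. The path crosses a saddle point 7.9 kcal/mol above the start. Only one starting arrangement and conformer of the partners was followed. The step ends 4.1 kcal/mol above its start, and the ion pair faces a barrier of 3.8 kcal/mol for the way back. Only this step of the cycle was computed.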